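Student: Which bonds change in `CCC(=O)[C:7]1=[CH:9][CH:8]=[CH:1][S:3][C:5]1(C)C>>CCC(=O)[C:7](/[CH:9]=[CH:8]\[CH:1]=[S:3])=[C:5](C)C`, and what barrier does this step have?

Tutor: S3-C5 is the one bond that has to break, and the bonds to be made are double ones, at S3-C1, C5-C7 and C9-C8. As drawn, from left to right, this step is a six-electron ring opening of a 2H-thiopyran, in which the bond from sulfur to the saturated ring carbon breaks, to an open-chain thiocarbonyl compound with a cis middle double bond. The reactant is a six-membered ring of one sulfur and five carbons. C5 is the saturated carbon: it bears two methyl groups and is bonded to S3 and C7. C7 carries a propanoyl group, a ketone carbonyl with an ethyl group on it, and stands in a double bond to C9. C8 and C1 share the other ring double bond, and C9, C8 and C1 each bear one hydrogen. C7-C9 drops to a single bond, and C8-C1 drops to a single bond. New in the product is a terminal thiocarbonyl group, in which S3 is bonded to C1 alone, and an alkene carbon at C5, double-bonded to C7 and bearing its two methyl groups.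

Measured from the reactant at its lowest located minimum, the two barriers share one level, B3LYP-D3(BJ)/def2-SVP in the gas phase, which also gave geometries and harmonic frequencies; in this class one molecule passes through the saddle point. At absolute zero the vibrations still hold energy, the zero-point energy; its change up to the saddle point corrects the electronic barrier. The electronic barrier of this step, 24.3 kcal/mol, becomes 23.1 kcal/mol with zero-point energy: the correction amounts to -1.2 kcal/mol. Counted over 53 of the class's steps, the correction has a median of -1.4 kcal/mol; the middle four fifths reach from -1.5 kcal/mol to -1.2 kcal/mol; the step told here lies at the upper end of that range. With 1.4 kcal/mol taken off, the electronic barrier met the barrier with zero-point energy within 0.2 kcal/mol in at least four of five counted steps; the same serves for a further step of the class. Applied here the rule yields 22.9 kcal/mol, the calculation 23.1 kcal/mol; that leaves 0.2 kcal/mol, which is inside the margin.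

How often such an estimate holds was counted on some computed cases of the class; for further cases it may hold less often.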